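The reactant `COc1c[nH]cn1` is a five-membered ring of three carbons and two nitrogens. With labels it is written `CO[c:8]1[n:5][cH:4][nH:3][cH:2]1`. C8 carries the methoxy group and stands between N5 and C2. N3 carries a hydrogen and stands between C2 and C4. C4 bears one hydrogen and links the two nitrogens. The product `[H]/[N:3]=[CH:2]/[C-:8](OC)[N+:5]#[CH:4]` is an open chain. In it N3 keeps its hydrogen, C8 is drawn with a negative formal charge, and N5 is drawn with a positive formal charge. A single ring bond is cut: N3-C4 breaks. No new bond between atoms that were unbonded appears in the drawing. In the drawn structures C2-N3 rises to a double bond, and N5 and C4 end as a unit drawn with a triple bond. The reacting atoms form a ring of five atoms at the transition state.

From the structures one would expect a costly step. The forecaster reasoned that a ring bond is given up with no partner bond made in return. It reasoned that the new multiple bonds should repay only part of that cost. The forecaster argued that the separated charges of the product would find no compensation in the surrounding medium, and it thought that the methoxy group on the anionic carbon would add to the cost. The forecaster concluded that the saddle point should look like the open chain, with the breaking bond already long. The forecaster pictured a plain scission with the electrons rearranging alongside, so a path with no second event was expected.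

The path can now be walked from the ring toward the chain. Two conventions are needed: barriers are counted from the minimum at the reactant end of the path; unless something else is named they are given in electronic energy, in the gas phase, at B3LYP-D3(BJ)/def2-SVP; bond orders are Wiberg bond orders in the IAO basis and charges are IAO charges. The quantity to watch is the separation of N3 and C4, along with what remains of the bond between them. Near the middle of the walk, at 48% of the stretch of the path in which the bonds change the electronic energy at B3LYP-D3(BJ)/def2-SVP in the gas phase is 61.0 kcal/mol above the minimum at the reactant end of the path, with N3-C4 at 2.10 Å (bond order 0.57). The next thing to look for is the top of the profile and the state of the same bond there. The calculation places it as follows: at 85% of that stretch the energy is 67.3 kcal/mol, with N3-C4 at 2.61 Å (bond order 0.20). On the position of the saddle point: the blind forecast that the transition state would be late holds: judged by how far the bond changes have come, the transition state is late. On the form of the profile: the forecast that the path would run in one stage holds: the path runs in one stage. The height of the climb is the remaining question. The calculation gives a barrier of 67.3 kcal/mol in electronic energy above the minimum at the reactant end of the path at B3LYP-D3(BJ)/def2-SVP in the gas phase. With the energy taken again on the same geometry, the calculation gives a barrier of 71.9 kcal/mol in electronic energy above the minimum at the reactant end of the path at ωB97M-V/def2-TZVP//B3LYP-D3(BJ)/def2-SVP in the gas phase. On the height of the climb: the blind forecast of 78.0 kcal/mol for the barrier in electronic energy above the minimum at the reactant end of the path at B3LYP-D3(BJ)/def2-SVP in the gas phase came out 10.7 kcal/mol too high.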